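The problem as it is set: take the step `C=[CH:7][O:8][C:5]1=N[CH:4]1C>>C=[CH:7][CH:4](C)N=[C:5]=[O:8]`. How high is the barrier, and how long are C4-C5, C7-O8 and C4-C7 at the transition state? The convention for the answer: barriers are counted from the reactant as the data set optimised it on its own; unless something else is named they are given in electronic energy, in the gas phase, at B3LYP-D3/TZVP. The energies are the RGD1 data set's own, at B3LYP-D3/TZVP; the set assigned the saddle point to this reaction with a trained classifier and reports no path followed from it at a DFT level; bond orders and charges are ours, at B3LYP-D3(BJ)/def2-SVP on the data set's geometries. The data set lists this step in the opposite direction: the side told here as the reactant is the one that it lists as the product, and the barrier told here is counted from the data set's own energies of the saddle point and of that side.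

I begin with the drawing of the reactant, `C=[CH:7][O:8][C:5]1=N[CH:4]1C`. There is a ring of three atoms: C5, the nitrogen and C4. C5 is doubly bonded to the nitrogen and carries O8. O8 carries the vinyl group through C7. C4 carries a methyl group.

Now the product, `C=[CH:7][CH:4](C)N=[C:5]=[O:8]`. The small ring is gone. The nitrogen sits between C4 and C5, and C5 is doubly bonded to both the nitrogen and O8. The vinyl group is on C4.

I set the two drawings side by side and list the changes. C4-C5 breaks. C7-O8 breaks. C4-C7 forms. C5-O8 rises to a double bond. The reacting atoms are C4, C5, O8 and C7, so they form a ring of four atoms at the saddle point. I commit to that picture: the vinyl group is handed from oxygen to carbon over a four-membered arrangement.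

How high is the climb? The forecaster reasoned that loss of the small ring and the making of a very stable cumulated group would put the product well below the reactant. It reasoned that the methyl group on C4 would steady the character that this carbon takes on as the ring bond stretches. It thought that the lone pairs on oxygen would weaken the ring bond. The forecaster argued that an unsaturated migrating carbon should make the shift easier than an alkyl shift would be. It judged that the four-centred shape would all the same cost something, so it expected a barrier of middling height.

The calculation gives a barrier in electronic energy at B3LYP-D3/TZVP in the gas phase (above the reactant as the data set optimised it on its own) that comes to 66.3 kcal/mol. On the barrier: the blind forecast of 36.0 kcal/mol for the barrier in electronic energy at B3LYP-D3/TZVP in the gas phase (above the reactant as the data set optimised it on its own) was 30.3 kcal/mol too low. For the energy between the two sides the calculation gives a -54.8 kcal/mol reaction energy in electronic energy at B3LYP-D3/TZVP in the gas phase (between the molecules of the two sides, each as the data set optimised it on its own). The way back then has a reverse barrier of 121.1 kcal/mol in electronic energy at B3LYP-D3/TZVP in the gas phase (above the product as the data set optimised it on its own).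

Next question: what does the saddle point look like? The forecaster expected an early geometry, with ring opening leading and bond formation coming behind. It pictured the ring bond as clearly broken there, and it expected the new carbon-carbon bond to be still long.

The calculation gives lengths of 1.55 Å for C4-C5 and 1.90 Å for C7-O8 and 2.14 Å for C4-C7 at the transition state. On the ring bond: the forecast of 2.10 Å for C4-C5 was 0.55 Å too long. On the new bond: the forecast of 2.20 Å for C4-C7 was 0.06 Å too long, which counts as a hit.

Lengths alone do not tell me how far each bond has changed. I need bond orders, and a word on what they mean: by bond order is meant the Wiberg bond order in the IAO basis, by charge the IAO charge, at B3LYP-D3(BJ)/def2-SVP on the data set's geometries. For the two breaking bonds, the bond order of C4-C5 at the transition state, 0.66, is larger than that of C7-O8, 0.36. The forming bond is C4-C7 with a bond order of 0.33 at the transition state, and the carbon-oxygen bond that stays is C5-O8 with a bond order of 1.34.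

How far has each come? On the vinyl-oxygen bond: C7-O8 has made 64% of its change in bond order. On the ring bond: C4-C5 has made 34% of its change in bond order. On the new bond: C4-C7 has made 32% of its change in bond order. I compare them pairwise: at the transition state, C4-C5 is less advanced than C7-O8, and C4-C5 and C4-C7 are about equally far along at the transition state. The forecaster's guess that ring opening would lead does not hold. Over the set, on average the three forming and breaking bonds stand at 43% of their change in bond order at the transition state, and this is a central transition state.

One more check, on where the charge sits in the four-membered arrangement. The calculation gives O8 with a charge of -0.43 e at the transition state and C5 with a charge of 0.42 e. The two carbons that join are C4 with a charge of -0.07 e and C7 with a charge of 0.09 e.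

I have what was asked.

The answer: a barrier of 66.3 kcal/mol in electronic energy at B3LYP-D3/TZVP in the gas phase (above the reactant as the data set optimised it on its own); C4-C5 at 1.55 Å and C7-O8 at 1.90 Å and C4-C7 at 2.14 Å at the transition state.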